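The forecaster thought first of a shift of a carbon group between two neighbouring carbons. The starting material is `C=[C:2](C)[CH:9]([OH:1])[C:6](C(C)C)=[O:8]` and the product is `C=[C:2](C)[C:6](C(C)C)([OH:8])[CH:9]=[O:1]`. As drawn, the isopropenyl group hangs on C9 through C2, C9 carries the hydroxyl group made of O1 and H1, and next door sits the ketone carbon C6 with its oxygen O8 and an isopropyl group. To get to the product, C9-C2 breaks and C6-C2 forms, while O1-H1 breaks and O8-H1 forms. C9-O1 rises to a double bond, and C6-O8 drops to a single bond.

The forecaster reasoned that the carbon shift and the proton hop would be coupled, with electron density pushed from O1 sending C2 across. It reasoned that O8 would become a readier home for H1 as the shift went on. With no catalyst at hand, the proton was expected to cross directly from one oxygen to the other through a tight ring. The forecaster thought that the alkenyl nature of the migrating group should help, since its pi system could bridge both carbons on the way over. Even so, the forecaster judged that an unassisted shift with a proton transfer built into it would be costly. On the geometry, the forecaster argued that going from a ketone to an aldehyde should cost some energy, so that the transition state should be central. The proton was expected to lie roughly midway between the two oxygens, with the old bond to O1 stretched and the new bond to O8 still the longer one.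

Now to the computed saddle point, where the reacting atoms form a ring of six atoms. The proton starts with O1-H1 at 0.98 Å at the reactant end of the path. At the top of the path the optimised structure has O1-H1 at 1.50 Å at the transition state. The forecast of 1.15 Å for O1-H1 is 0.35 Å shorter than the calculated value. On the receiving side the calculation finds O8-H1 at 1.07 Å. As for this new bond to oxygen, the forecast of 1.30 Å for O8-H1 is 0.23 Å longer than the calculated value. The carbon skeleton at the same point shows C9-C2 at 1.89 Å and C6-C2 at 2.10 Å.

How far has each bond come? A word on definitions: bond orders are Wiberg bond orders in the IAO basis and charges are IAO charges, at B3LYP-D3(BJ)/def2-SVP. For the proton pair, O1-H1 has made 74% of its change in bond order at the transition state, and O8-H1 has made 73% of its change in bond order. For the carbon pair, C9-C2 has made 51% of its change in bond order, and C6-C2 has made 34% of its change in bond order. On average the four forming and breaking bonds stand at 58% of their change in bond order. Turning to where the saddle point lies: the blind forecast that the transition state would be central holds: the saddle point is central.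

That leaves the height of the climb. For the energies, barriers are counted from the minimum at the reactant end of the path; unless something else is named they are given in electronic energy, in the gas phase, at ωB97M-V/def2-TZVP//B3LYP-D3(BJ)/def2-SVP. The end-to-end balance is a reaction energy in electronic energy between the minima at the two ends of the path at ωB97M-V/def2-TZVP//B3LYP-D3(BJ)/def2-SVP in the gas phase that comes to 4.4 kcal/mol. The shift itself faces a barrier of 46.5 kcal/mol in electronic energy above the minimum at the reactant end of the path at ωB97M-V/def2-TZVP//B3LYP-D3(BJ)/def2-SVP in the gas phase. The blind forecast of 32.0 kcal/mol for the barrier in electronic energy above the minimum at the reactant end of the path at ωB97M-V/def2-TZVP//B3LYP-D3(BJ)/def2-SVP in the gas phase lies 14.5 kcal/mol under the calculated value.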